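What stands on each side of this step, and which bonds between labelled atoms are gone on the product side? On the reactant side of `CO[C:4]1=[CH:8][C@@H:3]2[CH:2]=[CH:9][C@@:11]1(C)[O:10][C:6]2=O>>CO[c:4]1[c:11](C)[cH:9][cH:2][cH:3][cH:8]1.O=[C:6]=[O:10]`, a methoxy group sits on C4, a methyl group on C11, a hydrogen on C3 and a carbonyl oxygen on C6, which is bonded to C3 and O10. As drawn, from left to right, this step is a retro-Diels-Alder loss of carbon dioxide from the bicyclic adduct of a 2-pyrone and an alkyne. The reactant is one molecule with C3 and C11 as its bridgeheads, joined by three bridges: C8-C4, a double bond with C4 bonded to C11; C2-C9, a double bond with C9 bonded to C11; and the lactone link O10-C6, with C6 bonded to C3 and O10 bonded to C11. The product side holds two separate molecules. One is `CO[c:4]1[cH:8][cH:3][cH:2][cH:9][c:11]1C`, a benzene ring built from both bridgeheads and the four carbons of the two double-bond bridges. The other is `O=[C:6]=[O:10]`, in which C6 carries O10 and the former carbonyl oxygen. Two bonds break: C3-C6 and C11-O10. O10-C6 rises to a double bond. Every bonded pair of atoms on the product side is already bonded in the reactant, so the step makes no bond between atoms that were apart. C2-C9 and C8-C4, drawn double in the reactant, and C3-C2, C3-C8, C9-C11 and C11-C4, drawn single there, are ring bonds of the benzene ring on the product side.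

Both levels are run on one set of geometries, from B3LYP-D3(BJ)/def2-SVP; by reaction energy is meant the difference between the separate, relaxed molecules of the two sides; all energies are electronic energies in the gas phase. At M06-2X/def2-TZVP this step's reaction energy is -43.3 kcal/mol; at ωB97M-V/def2-TZVP it is -40.5 kcal/mol, a shift of +2.8 kcal/mol. In this class, with 367 steps counted, the median shift is +2.7 kcal/mol and eight of ten fall between +2.4 kcal/mol and +3.2 kcal/mol; this step is among those counted and lies inside that span. For a further step in this class, its reaction energy at M06-2X/def2-TZVP plus 2.7 kcal/mol stands for the one at ωB97M-V/def2-TZVP; the margin is 0.5 kcal/mol, as far as that span reaches from the median; what the margin covers is the shift's spread among the counted steps, not the error of either level. Applied to this step, the rule turns -43.3 kcal/mol into -40.6 kcal/mol (plus 2.7 kcal/mol); the value computed at ωB97M-V/def2-TZVP is -40.5 kcal/mol, a gap of 0.1 kcal/mol, inside the margin.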